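What sits on the reacting atoms of `CCO[C-:4]([CH:9]=[CH2:1])[N+:7]#[C:8]C>>CCO[C:4]1=[CH:9][CH2:1][C:8](C)=[N:7]1`? As drawn, from left to right, this step is a 1,5-electrocyclisation of a C-vinyl nitrile ylide.

The reactant `[CH2:1]=[CH:9][C-:4]([N+:7]#[C:8]C)OCC` is an open chain of five atoms, C1, C9, C4, N7 and C8, with two groups on it. At the centre stands C4, which carries the formal negative charge, holds no hydrogen and bears the ethoxy group through its oxygen. On one side of C4 lies the vinyl group: C9 bears one hydrogen and is double-bonded to C1, a methylene end. On the other side lies N7, which carries the formal positive charge and is triple-bonded to C8, and C8 bears the methyl group.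

Which atoms meet? The two ends of the chain, C1 and C8, are the atoms that join. C8-C1 forms, and this is the one new sigma bond of the step. No bond breaks.

What becomes of the bonds between those two ends? C9-C1 drops to a single bond, and C4-C9 rises to a double bond. The nitrogen-carbon triple bond of the reactant appears as a double bond in the product. C4-N7 is drawn as a single bond on both sides.

What is new in the product? `CCO[C:4]1=[CH:9][CH2:1][C:8](C)=[N:7]1` holds a five-membered ring of four carbon atoms and one nitrogen atom, and it carries no formal charge. C1 is now a ring methylene, C4 bears the ethoxy group on the ring, and C8 bears the methyl group.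

Counted from the reactant at its lowest located minimum: electronic energies, gas phase, geometries from B3LYP-D3(BJ)/def2-SVP throughout. -2.1 kcal/mol: by so much this step's barrier moves from B3LYP-D3(BJ)/def2-SVP, 10.4 kcal/mol, to ωB97M-V/def2-TZVP, 8.3 kcal/mol. In its class, 65 steps computed alike, the same change comes to -2.7 kcal/mol in the median and to between -3.4 kcal/mol and -2.3 kcal/mol in eight of ten: this step lies over the upper end of that span. For a next step of this class computed alike: add the class's median to the barrier at B3LYP-D3(BJ)/def2-SVP and allow for 0.7 kcal/mol: in eight of ten or more of these steps the sum lay that near the barrier at ωB97M-V/def2-TZVP. For this step too the sum came within the allowance: 7.7 kcal/mol, 0.6 kcal/mol from its barrier at ωB97M-V/def2-TZVP; the allowance is the longer of the span's two sides, so a step beyond the span's nearer end can still lie within the allowance; with nothing added the two barriers lie 2.1 kcal/mol apart; this step is itself among the 65 steps counted.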